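On seeing the structures, the forecaster thought of one molecule as about the most electron-poor alkyne one could draw. The forecaster reasoned that a nitro group and a trifluoromethyl group should pull hard on the triple bond between them.

The step on the page is `C[C:2]1=[CH:9]C[CH:3]=[CH:4]1.O=[N+]([O-])[C:1]#[C:6]C(F)(F)F>>C[C:2]1=[CH:4][C@H:3]2C[C@@H:9]1[C:1]([N+](=O)[O-])=[C:6]2C(F)(F)F`. The step drawn here, read from left to right, is a Diels-Alder reaction with an alkyne as the dienophile. Partner A is `C[C:2]1=[CH:9]C[CH:3]=[CH:4]1`, which bears C2, C3, C4 and C9, and partner B is `O=[N+]([O-])[C:1]#[C:6]C(F)(F)F`, which bears C1 and C6.

Reading the drawing, the ring of partner A has five atoms: C2, C9, C3, C4 and a methylene carbon that links C9 to C3. A methyl group sits on C2. On partner B, C1 bears the nitro group and C6 bears the trifluoromethyl group. Two new bonds form, C9-C1 and C3-C6, and these close a bridged skeleton. C2-C4 rises to a double bond, while C9-C2 and C4-C3 drop to single bonds. C1-C6 starts as a triple bond and ends as a double bond.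

The forecaster expected a good deal of charge to pass from partner A to partner B on the way up, and that this should ease the climb. The forecaster argued that C6, the carbon one removed from the nitro group, should be the site that attracts the ring. It reasoned that C3-C6 should therefore be the well-advanced bond, while C9-C1 should lag and stay long. The forecaster judged the step strongly downhill because two new single bonds form, and it concluded that the transition state should come early.

Now the calculation, beginning with the two new bonds. The optimised transition state has C3-C6 measuring 2.32 Å at the transition state. The forecast of 2.15 Å for C3-C6 turned out 0.17 Å too short. The other new bond appears in the same structure as C9-C1 measuring 2.36 Å. The forecast of 2.50 Å for C9-C1 turned out 0.14 Å too long, which counts as a hit. The path closes with C9-C1 measuring 1.53 Å at the product end of the path and C3-C6 measuring 1.54 Å.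

Distances give one view of the saddle point, and bond orders give another. On the bonds themselves, bond orders are Wiberg bond orders in the IAO basis and charges are IAO charges, at B3LYP-D3(BJ)/def2-SVP. The two new bonds carry a C9-C1 bond order of 0.21 at the transition state and a C3-C6 bond order of 0.26. The bonds of the ring carry a C2-C4 bond order of 1.30, a C9-C2 bond order of 1.50 and a C4-C3 bond order of 1.52. The old triple bond carries a C1-C6 bond order of 2.41. How far has each new bond come? C9-C1 has covered 21% of the way to its product bond order, and C3-C6 has covered 25% of the way to its product bond order. On average the two forming bonds stand at 23% of their change in bond order. The blind forecast that the transition state would be early holds: the saddle point is early.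

The timing of the two bonds is the next question. The path has a single stage, and along the path C3-C6 and C9-C1 change together. C3-C6 and C9-C1 are about equally far along at the transition state, with a synchronicity of 0.90 at the transition state. The two bonds thus form more evenly than in the forecast, which had C3-C6 well ahead of C9-C1.

Next, the partners as whole molecules. Partner A has given up 0.27 e of charge at the transition state, and partner B has taken up 0.27 e of charge at the transition state. At the ring ends of partner A, the path has a charge of -0.17 e on C9 at the reactant end of the path and a charge of -0.12 e on C9 at the transition state. The other ring end, C3, shows a charge of -0.14 e on C3 at the reactant end of the path and a charge of -0.10 e on C3 at the transition state.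

The last questions are about energy, and one convention covers them: energies are given in enthalpy at ωB97M-V/def2-TZVP//B3LYP-D3(BJ)/def2-SVP in the gas phase and a barrier is counted from the separated molecules, unless something else is named. Start with the orbitals of the two molecules. Partner A has the HOMO of partner A at -5.9 eV at B3LYP-D3(BJ)/def2-SVP and the LUMO of partner A at -0.4 eV at B3LYP-D3(BJ)/def2-SVP. Partner B has the HOMO of partner B at -8.9 eV at B3LYP-D3(BJ)/def2-SVP and the LUMO of partner B at -3.7 eV at B3LYP-D3(BJ)/def2-SVP. The gap from the HOMO of partner B to the LUMO of partner A at B3LYP-D3(BJ)/def2-SVP, 8.5 eV, is larger than the gap from the HOMO of partner A to the LUMO of partner B at B3LYP-D3(BJ)/def2-SVP, 2.1 eV.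

Getting both molecules into shape for the saddle point has a price. Partner A needs 10.3 kcal/mol of electronic energy to distort partner A into its transition-state shape at B3LYP-D3(BJ)/def2-SVP in the gas phase. Partner B needs 9.9 kcal/mol of electronic energy to distort partner B into its transition-state shape at B3LYP-D3(BJ)/def2-SVP in the gas phase. Opposite that price stands an electronic interaction energy of -23.7 kcal/mol between the two distorted partners at the transition state at B3LYP-D3(BJ)/def2-SVP in the gas phase.

Over the whole step, from the starting molecules to the bridged product, there is a -57.2 kcal/mol reaction energy between the separate, relaxed molecules of the two sides, in enthalpy at ωB97M-V/def2-TZVP//B3LYP-D3(BJ)/def2-SVP in the gas phase. That leaves the height of the climb itself, where the calculation gives a 3.0 kcal/mol barrier above the separated molecules, in enthalpy at ωB97M-V/def2-TZVP//B3LYP-D3(BJ)/def2-SVP in the gas phase. The blind forecast of 11.0 kcal/mol for the barrier in enthalpy above the separated molecules at ωB97M-V/def2-TZVP//B3LYP-D3(BJ)/def2-SVP in the gas phase turned out 8.0 kcal/mol too high.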